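Reading the substituents off the drawing, `CC[C:6](=[CH2:2])[CH:7]=[O:3].C1C[CH:8]=[CH:9]1>>CC[C:6]1=[CH:7][O:3][C@H:8]2CC[C@H:9]2[CH2:2]1`: C6 carries the ethyl group, C7 carries one hydrogen and the aldehyde oxygen O3, and C2 is a methylene end with two hydrogens.

As drawn, from left to right, this step is a hetero-Diels-Alder reaction of a heterodiene with an alkene.

The left-hand molecule is an unsaturated aldehyde with an ethyl branch, and the right-hand one is cyclobutene. Note to self: the four heterodiene atoms run O3, C7, C6, C2 along the chain. The two end atoms carry no carbon group: O3 is a bare carbonyl oxygen and C2 has only its hydrogens. The ethyl group sits on the inner atom C6, directly next to C2, and the hydrogen of the aldehyde sits on the inner atom C7, directly next to O3.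

Cyclobutene is a four-membered ring as drawn. C8 and C9 are its two alkene carbons, each with one hydrogen and one ring methylene, and those two methylenes are bonded to each other. In the free alkene C8 and C9 carry identical groups; only the labels tell them apart.

Now the bonds. Two bonds form, both between the partners: C2-C9 is a new bond from the methylene end to one alkene carbon, and O3-C8 is a new bond from the oxygen to the other. Inside the heterodiene, C2-C6 drops to a single bond, C7-O3 drops to a single bond, and C6-C7 rises to a double bond. In the alkene, C9-C8 drops to a single bond. Nothing leaves: every atom of both partners ends up in the one product.

The product has a six-membered ring made of O3, C7, C6, C2, C9 and C8. The ethyl group is still on C6, now a carbon of the ring double bond. C7 keeps its hydrogen and is bonded to O3, and C2 is a ring methylene between C6 and C9. The cyclobutane ring survives and shares C9-C8 with the six-membered ring, and C8 and C9 are drawn as stereocentres.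

At the saddle point the reacting atoms form a ring of six atoms, and the shape is exo.

A bond's progress is the share made of its change in Wiberg bond order from end to end of the path; the energies, electronic, in the gas phase, at B3LYP-D3(BJ)/def2-SVP, count from the complex of the two partners.

The step has a barrier of 19.0 kcal/mol and a reaction energy of -32.6 kcal/mol.

At the saddle point C2-C9 measures 2.06 Å (bond order 0.45) and O3-C8 measures 2.21 Å (bond order 0.26).

36%: so far, on the mean, the two forming bonds have come at the saddle point; over 165 steps of the class, computed alike, the median is 35%, and the middle eight tenths run from 28% to 42%: this step lies inside that span.

Halved at the median of their reaction energies, -29.0 kcal/mol, these steps show a median of 30% at the saddle points of the more downhill half and of 39% in the other half: in this class the bonds have come less far at the saddle points of the more downhill steps; this step is of the more downhill half.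

Three classes, computed alike and ordered by their median reaction energies, each with that median and, behind it, the median of how far the bonds have come at its saddle points: 3,848 steps of the kind a Diels-Alder reaction: -34.9 kcal/mol, 35%; this step's own class, 165 steps: -29.0 kcal/mol, 35%; 34 steps of the kind a Nazarov cyclisation: -2.8 kcal/mol, 45%.

In 63 of every 100 steps of this step's class the bond that stands in C2-C9's place is further along at the saddle point than the one in O3-C8's, in 0 the other way round; in 37 the two are level or no call can be made; in this step C2-C9 is the further along.

Within 7 points of the median of this step's class: there lie eight of ten or more of its steps, and so much a next step of the class has to allow for; less far the more downhill that next step is.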